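Notes to self on this pair, starting from the drawing: `C[C:2](=[O:7])[CH:1]=[C:6]=[O:9].FC(F)(F)[C:10]#[CH:3]>>C[c:2]1[o:7][cH:3][c:10](C(F)(F)F)[c:6](=[O:9])[cH:1]1`. The other member takes `[CH:3]#[C:10]c1cccc(Cl)c1` as its alkyne, and everything else stays. In both, the partner `C[C:2](=[O:7])[CH:1]=[C:6]=[O:9]` has a methyl group on C2, with the ketone oxygen O7 on that same carbon. C1 is the bare carbon between C2 and C6, and C6 carries O9. On the alkyne, C3 is the end that holds a hydrogen, and C10 holds the group that varies: trifluoromethyl in one member, 3-chlorophenyl in the other. The chlorine sits meta on its ring, further off. Two bonds form, C6-C10 and O7-C3. So the varied group stands directly on an atom that gains a bond, and the other new bond sits at the far end of the alkyne.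

What to expect from the structures alone? One would expect the partner with the ketene carbon to be strongly electron-poor and the alkyne to give electron density to it. The forecaster mistakenly pictured positive charge gathering on C10 as C6-C10 formed, though an electrophile bonding to C10 would leave such charge on C3. It reasoned that the aryl ring would spread the supposed charge on C10 and lift the filled orbital of the alkyne. The meta chlorine should weaken this somewhat, yet an aryl ring would stay the stronger donor. The trifluoromethyl group was expected to do the opposite: it would pull density out of the alkyne and offer no conjugation in return. The forecaster expected the 3-chlorophenyl member to have the lower barrier, with a clear gap between the two.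

For the energies, barriers are counted from the separated molecules; unless something else is named they are given in electronic energy, in the gas phase, at ωB97M-V/def2-TZVP//B3LYP-D3(BJ)/def2-SVP. The blind forecast that the 3-chlorophenyl member would have the lower barrier does not hold: the barrier in electronic energy above the separated molecules at ωB97M-V/def2-TZVP//B3LYP-D3(BJ)/def2-SVP in the gas phase for the 3-chlorophenyl member, 24.7 kcal/mol, is higher than that for the trifluoromethyl member, 21.4 kcal/mol. Now the size of the gap: the blind forecast of 5.0 kcal/mol for the gap by which the 3-chlorophenyl member would lie below the other, both barriers taken in electronic energy above the separated molecules at ωB97M-V/def2-TZVP//B3LYP-D3(BJ)/def2-SVP in the gas phase, came out 8.3 kcal/mol too large. Set side by side, the barrier in electronic energy above the separated molecules at ωB97M-V/def2-TZVP//B3LYP-D3(BJ)/def2-SVP in the gas phase of the 3-chlorophenyl member lies 3.3 kcal/mol above that of the trifluoromethyl member.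

Next, the two transition states, looking at the bond on C10 and the one at the far end of the alkyne. Bond orders are Wiberg bond orders in the IAO basis, at B3LYP-D3(BJ)/def2-SVP. At the transition state of the trifluoromethyl member, C6-C10 and O7-C3 are about equally far along. At the transition state of the 3-chlorophenyl member, C6-C10 and O7-C3 are about equally far along. Then the distances and the overall progress of the two forming bonds: the two members are about the same in the O7-C3 distance, the C6-C10 distance, the mean share of their change in bond order that the two forming bonds have made and the synchronicity, all at the transition state. On the position along the path, the transition state is early in both members.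

Where the step ends: the drawn products are `C[c:2]1[cH:1][c:6](=[O:9])[c:10](C(F)(F)F)[cH:3][o:7]1` and `C[c:2]1[cH:1][c:6](=[O:9])[c:10](-c2cccc(Cl)c2)[cH:3][o:7]1`, with O7 now in the ring between C2 and C3, and C6 keeping O9 as a carbonyl. The reaction energy in electronic energy between the separate, relaxed molecules of the two sides at ωB97M-V/def2-TZVP//B3LYP-D3(BJ)/def2-SVP in the gas phase for the 3-chlorophenyl member, -55.8 kcal/mol, is higher than that for the trifluoromethyl member, -61.8 kcal/mol.

Worth keeping beside the barriers above, the barrier in electronic energy above the separated molecules at B3LYP-D3(BJ)/def2-SVP in the gas phase for the trifluoromethyl member, 13.8 kcal/mol, is lower than that for the 3-chlorophenyl member, 16.7 kcal/mol.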